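A: On seeing `c1c(C)ccc(c1)-c1[n+]([O-])c2c([n+](c1C#N)[O-])c[c:7]([Cl:8])cc2.[n-:4]1nccc1>>c1c[c:7](cc2[n+](c(c(-c3ccc(cc3)C)[n+]([O-])c12)C#N)[O-])-[n:4]1nccc1.[Cl-:8]`, the forecaster thought of a strongly activated ring.

B: As drawn, the step is an attack of an anion at a halogen-bearing aromatic carbon. What was the argument for the activation?

A: The forecaster reasoned that C7 stood para to a ring-fusion carbon carrying a positively charged nitrogen. Negative charge arriving in the benzo ring should flow into that nitrogen and on through the pyrazine ring. The cyano group should stabilise it further. The two oxidised nitrogens should make the whole bicyclic system a good electron acceptor.

B: And the nucleophile?

A: The forecaster judged the pyrazolide a rather weak nitrogen nucleophile. It expected addition to gain less than with a localised anion.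

B: What would the climb cost?

A: The two partners should have to give up some of their mutual binding. The benzo ring would also pay a price on attack at C7. The forecaster reasoned that strong charge delocalisation would offset much of this cost. It reasoned that in the gas phase the anion would have no shell to strip.

B: And what geometry did it picture?

A: The forecaster expected C7-N4 to be fairly advanced at the transition state. C7-Cl8 should be stretched only moderately, because the activated ring should absorb the charge before chloride has to depart.

B: Then to the calculation. On what footing do its energies stand?

A: The footing is this: barriers count from the complex of the two partners, as gas-phase electronic energy. Both geometries and energies were taken from a neural network potential named OrbMol v2.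

B: How high is the climb?

A: The saddle point stands behind a barrier that comes to 13.8 kcal/mol. The blind guess of 13.0 kcal/mol for the barrier lay 0.8 kcal/mol too low. The barrier counts from a single arrangement and conformer of the partners, and a lower one may exist.

B: And the step as a whole?

A: The step as drawn comes with a reaction energy of -35.9 kcal/mol from the first minimum to the last, where the products stay together as one complex.

B: Now the bonds, with the new one, C7-N4, to begin with.

A: Bond orders (Wiberg) and charges were taken from GFN2-xTB. For the new bond the computation returns C7-N4 at 1.41 Å in the path's last minimum. Alongside that stand C7-N4 with a bond order of 0.37 at the saddle point and a C7-N4 distance of 2.01 Å at the transition state. The forecast of 1.90 Å for C7-N4 turned out 0.11 Å too short.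

B: And the bond to chlorine?

A: The optimised structures give C7-Cl8 with a bond order of 0.94. Its two distances are a C7-Cl8 distance of 1.74 Å at the reactant end of the path and a C7-Cl8 distance of 1.77 Å at the saddle. The forecast of 2.00 Å for C7-Cl8 lay 0.23 Å too long. The potential was built to copy ωB97M-V in def2-TZVPD. A correction fitted to DFT on related steps lowered the energy of the saddle point by three tenths of a kcal/mol.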